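`COC(OC)[C:2](=[CH2:7])[CH-:3][N+:1]#[C:9]C>>COC(OC)[C:2]1=[CH:3][N:1]=[C:9](C)[CH2:7]1`

`C[C:9]#[N+:1][CH-:3][C:2](Oc1ccccc1)=[CH2:7]>>C[C:9]1=[N:1][CH:3]=[C:2](Oc2ccccc2)[CH2:7]1`

The two reactions shown share their class: either one, taken from left to right as drawn, is a 1,5-electrocyclisation of a C-vinyl nitrile ylide.

Both members are built on the same chain of atoms, C7, C2, C3, N1, C9, with a methylene end at C7 and a methyl group on C9. On the left-hand side of each member that chain is open: C7 and C2 share a double bond, C3 carries a formal negative charge, N1 carries a formal positive charge, and N1 and C9 share a triple bond. On the right-hand side of each member stands a neutral five-membered ring. The new bond is C9-C7, and it closes that ring. No bond is gone outright. C2-C7 drops to a single bond, C3-C2 rises to a double bond, and C9-N1, triple on the left, is a double bond on the right. The one group that changes is the group on C2. In the dimethoxymethyl member C2 is joined to a carbon bearing two methoxy groups; in the phenoxy member C2 is joined to an oxygen bearing a phenyl ring. On both sides of each reaction that group sits directly on C2, an atom whose bonds change, and C2 is next to C7, one end of the new bond.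

Lower means more negative or less positive, and a lower member is named only where the two differ by more than 1.0 kcal/mol; what is compared throughout is the reaction energy at B3LYP-D3(BJ)/def2-SVP in the gas phase; either member's reaction energy is a difference between the reactant and the product, each at its lowest located minimum: right-hand side less left-hand side; structures are not part of the comparison: reactants and products are those of B3LYP-D3(BJ)/def2-SVP, and so are the harmonic frequencies; in the free energies the temperature is 298.15 K and each molecule is an ideal gas at 1 atm.

For the reaction energy in electronic energy the calculation returns -41.1 kcal/mol for the dimethoxymethyl member and -38.9 kcal/mol for the phenoxy member; the difference comes to 2.2 kcal/mol, and the lower value belongs to the dimethoxymethyl member.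

The dimethoxymethyl member has a reaction energy of -37.8 kcal/mol in free energy, the phenoxy member one of -34.8 kcal/mol; the difference comes to 3.0 kcal/mol, and the lower value belongs to the dimethoxymethyl member.

The difference, the phenoxy member's reaction energy less the dimethoxymethyl member's, is what a formal exchange would cost or give: the phenoxy member's reaction forwards together with the dimethoxymethyl member's backwards.

On going from electronic energy to free energy the reaction energy of the dimethoxymethyl member shifts by +3.3 kcal/mol, the one of the phenoxy member by +4.1 kcal/mol; the difference was +2.2 kcal/mol and becomes +3.0 kcal/mol: a change of 0.8 kcal/mol.

From 108 reactions of this class 121 pairs were formed and counted: signs aside, the median is 3.9 kcal/mol for a reaction energy's shift and 0.7 kcal/mol for a difference's change, and 1.1 kcal/mol bounds the change in eight pairs out of ten; a lower member can be named in electronic energy in 82 pairs: in free energy the same member is lower in 79, the other in none, and the call is too close in 3; this pair was itself counted for the class.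

If a pair is a new one of this class, carry the difference in electronic energy over unchanged; eight times out of ten the difference in free energy lies within 1.1 kcal/mol of that; the lower member stays the lower in 79 of 82 pairs that can be ranked; one reaction energy alone shifts by 3.9 kcal/mol in the median, at least double the 0.7 kcal/mol of a difference; the 1.1 kcal/mol reflects how the differences scatter, not how accurate the harmonic treatment is.

Carried over unchanged, this pair's difference would be off by 0.8 kcal/mol, within the 1.1 kcal/mol allowed; and the dimethoxymethyl member keeps the lower reaction energy from electronic energy to free energy.

How often such an estimate holds was counted on some computed cases of the class; for further cases it may hold less often.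

B3LYP-D3(BJ)/def2-SVP puts the electronic reaction energies too high: on the same geometries ωB97M-V/def2-TZVP gives -50.1 kcal/mol for the dimethoxymethyl member and -47.1 kcal/mol for the phenoxy member.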